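Two bonds have to be made and none has to be broken outright in `COC[N:5]=[N+:3]=[N-:6].Fc1c(F)c(F)c([C:7]#[CH:8])c(F)c1F>>COC[n:5]1[n:3][n:6][c:7](-c2c(F)c(F)c(F)c(F)c2F)[cH:8]1`: N5-C8 and N6-C7. Let us read the two partners off the board. The azide `COC[N:5]=[N+:3]=[N-:6]` is a chain of three nitrogens. N5 carries the methoxymethyl group through its methylene carbon, N3 is the central atom with a formal positive charge, and N6 is the free end with a formal negative charge. The alkyne `[CH:8]#[C:7]c1c(F)c(F)c(F)c(F)c1F` has C7 and C8 joined by a triple bond. C7 carries the ring with its five fluorines, and C8 carries the terminal hydrogen.

Now the connections. N5 goes to C8 and N6 goes to C7, so the two ends of the nitrogen chain are tied to the two alkyne carbons. N5 goes from two neighbours to three, and N6 goes from one neighbour to two. C7 keeps its fluorinated ring and C8 keeps its hydrogen. The product `COC[n:5]1[cH:8][c:7](-c2c(F)c(F)c(F)c(F)c2F)[n:6][n:3]1` carries a five-membered ring of three nitrogens and two carbons, drawn with no formal charges. In that ring N5 has the methoxymethyl group and C8 beside it, N6 has C7 beside it, and N3 stands between N5 and N6.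

As drawn, from left to right, this step is a 1,3-dipolar cycloaddition of an azide to an alkyne.

We want numbers on this drawing now, so two conventions go on the board. By bond order is meant the Wiberg bond order in the IAO basis, by charge the IAO charge. The level is B3LYP-D3(BJ)/def2-SVP in the gas phase, the energies are given in electronic energy and a barrier is counted from the complex of the two partners, unless something else is named.

Let us look at the two gaps N5-C8 and N6-C7. In the calculation, 2% into the stretch of the path in which the bonds change, the electronic energy at B3LYP-D3(BJ)/def2-SVP in the gas phase stands at 12.5 kcal/mol above the complex of the two partners; N5-C8 is 2.37 Å long (bond order 0.09), N6-C7 is 2.63 Å long (0.06).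

How high is the barrier? The calculation gives a 19.2 kcal/mol barrier at B3LYP-D3(BJ)/def2-SVP in the gas phase, in electronic energy, above the complex of the two partners. Beside it we write a 23.0 kcal/mol barrier at ωB97M-V/def2-TZVP//B3LYP-D3(BJ)/def2-SVP in the gas phase, in electronic energy, above the complex of the two partners.

Where on the path does the transition state lie? The transition state is reached at 31% of the stretch of the path in which the bonds change. How far have the two forming bonds come there? Early or late is judged here by the bond orders: on average the two forming bonds have come 23% of their way at the transition state (early under 40%, late over 60%), which makes it early; the place on the way, in per cent of the stretch, is a second measure. Along the path the bonds change in one stage.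

Now we look at N5-C8 and N6-C7 once more. Along the computed path, 99% into the stretch of the path in which the bonds change, the electronic energy at B3LYP-D3(BJ)/def2-SVP in the gas phase stands at 50.0 kcal/mol below the complex of the two partners; N5-C8 is 1.40 Å long (bond order 1.21), N6-C7 is 1.45 Å long (1.21). At 99% of that stretch the path is not yet at its end: the energy there lies 16.2 kcal/mol above the minimum at the product end of the path. For the step as drawn we write a reaction energy of -66.2 kcal/mol at B3LYP-D3(BJ)/def2-SVP in the gas phase, in electronic energy, between the minima at the two ends of the path.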